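`COC[C:9]1=[CH:8][C@H:5](c2ccccc2)[N:1]=[N:3][CH2:4]1`

Student: What happens, bond by bond, when this ring gives up its two nitrogen atoms?

Tutor: Let us take it slowly and begin with what the drawing tells you. The ring has six atoms, and N1 and N3 stand side by side in it, joined by a double bond. N1 is bonded to C5, which carries a phenyl group and one hydrogen. N3 is bonded to C4, a methylene carbon. C5 is also joined to C8, and C4 to C9, while C8 and C9 share a carbon-carbon double bond. C9 carries the methoxymethyl group. Here is the whole step as drawn: `COC[C:9]1=[CH:8][C@H:5](c2ccccc2)[N:1]=[N:3][CH2:4]1>>COC[C:9](/[CH:8]=[CH:5]/c1ccccc1)=[CH2:4].[N:1]#[N:3]`.

As drawn, from left to right, this step is a retro-Diels-Alder loss of dinitrogen from a 3,6-dihydropyridazine to a diene.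

Now compare the two sides atom by atom. C5-N1 breaks and C4-N3 breaks, so N1 and N3 leave the ring as one molecule. N3-N1 becomes the triple bond of that molecule. On the carbon side, C8-C9 drops to a single bond, C5-C8 rises to a double bond, and C9-C4 rises to a double bond. The phenyl group stays on C5 and the methoxymethyl group stays on C9. C4 becomes the methylene end of the new chain.

That much is drawing. What the drawing leaves open is where the transition state lies, how high it stands, and how far the bonds have changed by then. Two conventions will help with the answers. Throughout, energies are given in electronic energy at B3LYP-D3(BJ)/def2-SVP in the gas phase, unless something else is named, and a barrier is counted from the minimum at the reactant end of the path. In the same way, bond orders are Wiberg bond orders in the IAO basis and charges are IAO charges.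

Where does the transition state lie? The transition state lies at 26% of the stretch of the path in which the bonds change. Look at the two carbon-nitrogen bonds at that spot: at 26% of the stretch of the path in which the bonds change the electronic energy at B3LYP-D3(BJ)/def2-SVP in the gas phase is 5.9 kcal/mol above the minimum at the reactant end of the path, with C5-N1 at 1.89 Å (bond order 0.55), C4-N3 at 1.70 Å (0.70).

How high is the climb to it? The calculation arrives at a barrier in electronic energy above the minimum at the reactant end of the path at B3LYP-D3(BJ)/def2-SVP in the gas phase that comes to 5.9 kcal/mol, and beside it stands a barrier in electronic energy above the minimum at the reactant end of the path at ωB97M-V/def2-TZVP//B3LYP-D3(BJ)/def2-SVP in the gas phase that comes to 9.9 kcal/mol.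

How far have the bond changes come at the transition state? Judged by how far the bond changes have come, the transition state is early. Along the path the bonds change in one stage.

Now look again at N1 and N3 and their carbon partners, C5 and C4, on the other side of the transition state: at 96% of the stretch of the path in which the bonds change the electronic energy at B3LYP-D3(BJ)/def2-SVP in the gas phase is 25.7 kcal/mol below the minimum at the reactant end of the path, with C5-N1 at 2.49 Å (bond order 0.05), C4-N3 at 2.49 Å (0.06).

At 96% of that stretch the path is not yet at its end: the energy there lies 11.5 kcal/mol above the minimum at the product end of the path. The step as a whole has a reaction energy of -37.2 kcal/mol in electronic energy between the minima at the two ends of the path at B3LYP-D3(BJ)/def2-SVP in the gas phase.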